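Notes on one step, from the structures up. What the forecaster could see: the drawn structures, the bonds that change, the level, the medium and what was asked. What it could not see: any number of the calculation. So I start where it started, with the drawing: `c1ccc(Cc2onc(n2)-c2ncc3c([c:5]2[O-:2])nccc3)cc1.[CH3:8][Br:4]>>c1c2cnc(-c3noc(n3)Cc3ccccc3)[c:5](c2ncc1)[O:2][CH3:8].[Br-:4]`.

The drawing shows a halide displacement at carbon by an aryloxide.

Reading the left side: O2 bears the formal negative charge and sits on C5, a carbon of two fused six-membered rings with one ring nitrogen each. The ring carbon next to C5 carries a five-membered oxadiazole ring, and that ring carries a benzyl group. The other reactant is a methyl carbon, C8, bonded to Br4. As drawn, O2-C8 forms and C8-Br4 breaks, and the formal negative charge ends up on Br4.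

The forecaster pictured backside attack of O2 at C8, with bromide leaving from the opposite side. The forecaster reasoned that the charge on O2 leaked into the rings, and that the oxadiazole ring withdrew further density. It judged this anion to be a stabilised nucleophile. The forecaster thought the lone pairs of the two nitrogens flanking the oxygen would raise its reactivity slightly. The forecaster concluded that the aryloxide would give up much of its delocalization at the saddle point, and that this would set the height of the climb. For the geometry, the step should be exothermic since a carbon-oxygen bond would replace a weaker carbon-bromine bond. The forecaster inferred a transition state somewhat early to central. It expected a stretched C8-Br4, and it expected O2-C8 to be clearly longer than its final length.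

Now the calculation. The origin of energies and coordinates is a neural network potential named OrbMol v2. Throughout, values are gas-phase free energy (low modes after Grimme, 298 K, 1 atm), measured from the two partners' complex, save where noted.

The height comes first. This step has a 14.4 kcal/mol barrier. The blind forecast of 15.0 kcal/mol for the barrier turned out 0.6 kcal/mol too high. The path started from one starting conformer.

Next, the bonds at the saddle point. For these, Wiberg bond orders and charges stem from GFN2-xTB. The optimised structure has a bond order of 0.31 for O2-C8 in the transition structure and a bond order of 0.57 for C8-Br4. Beside them stands a bond order of 1.37 for O2-C5. As for the two reactants, the substrate has given up charge at the transition state, and the bromomethane has taken up charge at the transition state.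

Now the lengths. The bromine side has a C8-Br4 length of 1.97 Å at the path's start and C8-Br4 measuring 2.40 Å at the transition state. The guess of 2.30 Å for C8-Br4 came out 0.10 Å too short. The oxygen side has an O2-C8 distance of 1.45 Å at the end of the path and O2-C8 measuring 2.00 Å in the transition structure. The forecast of 2.00 Å for O2-C8 proved right to the printed digit. The potential was trained to match ωB97M-V/def2-TZVPD.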